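`CC(C)(O[CH2:4]O)[CH:1]=[O:5]`

Four atoms make up the ring in which everything happens: C1, O5, H4 and C4. It pays to check this against the structures, one atom after the other. The reactant is `CC(C)(O[CH2:4]O)[CH:1]=[O:5]`, in plain form `CC(C)(C=O)OCO`. C1 is the aldehyde carbon and O5 is its doubly bonded oxygen. C4 is the carbon that sits between the ether oxygen and a hydroxyl group, and H4 is a hydrogen on it. The product is `CC1(C)O[CH:4](O)[CH:1]1[OH:5]`. There C4 is bonded to C1, and the former H4 sits on O5.

What has to change, then? C4-C1 forms, and with it an oxetane closes. O5-H4 forms, and the carbonyl oxygen becomes a hydroxyl oxygen. C4-H4 breaks. C1-O5 drops to a single bond.

The drawing says nothing about the course of these changes. How high is the barrier? Where on the path does the transition state lie? How far has each bond come at that place? Does the path pause anywhere on its way?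

A sceptic first wants the terms fixed. For bonding, the bond orders are of Wiberg's kind, in the IAO basis and the charges are IAO charges. For energies, the level is B3LYP-D3(BJ)/def2-SVP in the gas phase and the energies are given in electronic energy, unless something else is named; a barrier is counted from the minimum at the reactant end of the path.

Now to the path itself, starting near the reactant end. The things to look at there are the distance from C4 to C1 across the ring, the gap between O5 and H4, and the hold that C4 has on H4. In the calculation, 26% into the stretch of the path in which the bonds change, the electronic energy at B3LYP-D3(BJ)/def2-SVP in the gas phase stands at 40.3 kcal/mol above the minimum at the reactant end of the path; C4-C1 is 2.11 Å long (bond order 0.09), O5-H4 is 1.87 Å long (0.00), C4-H4 is 1.10 Å long (0.70).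

The next thing to know is where the top of the path is. By the computed profile, the transition state lies at 65% of the stretch of the path in which the bonds change. What do the four ring atoms look like at that place? There, 65% into the stretch of the path in which the bonds change, the electronic energy at B3LYP-D3(BJ)/def2-SVP in the gas phase stands at 81.9 kcal/mol above the minimum at the reactant end of the path; C4-C1 is 1.94 Å long (bond order 0.43), O5-H4 is 1.34 Å long (0.24), C4-H4 is 1.62 Å long (0.15). Which of the changing bonds has come further at this geometry? For the hydrogen and the carbon it departs from, at the transition state, C4-H4 is further along than C4-C1. For the two partners of H4, at the transition state, O5-H4 is less advanced than C4-H4. As a whole, judged by how far the bond changes have come, the transition state is central.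

Is there any resting place along the way? The profile settles that question: the path has a single stage.

Now the height. The path has a barrier in electronic energy above the minimum at the reactant end of the path at B3LYP-D3(BJ)/def2-SVP in the gas phase that comes to 81.9 kcal/mol. A careful reader asks whether the figure depends on the method used for the energy. On the same geometries, a second method yields a barrier in electronic energy above the minimum at the reactant end of the path at ωB97M-V/def2-TZVP//B3LYP-D3(BJ)/def2-SVP in the gas phase that comes to 83.0 kcal/mol.

What remains is the product end. The question there is what the ring bond from C4 to C1 and the hydroxyl bond at O5 have become, and where H4 stands with respect to C4. Close to the end of the changes, 98% into the stretch of the path in which the bonds change, the electronic energy at B3LYP-D3(BJ)/def2-SVP in the gas phase stands at 35.7 kcal/mol above the minimum at the reactant end of the path; C4-C1 is 1.86 Å long (bond order 0.84), O5-H4 is 0.98 Å long (0.81), C4-H4 is 2.22 Å long (0.00).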